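I start with the ring of five reacting atoms at the saddle point, in this step: `C[Si](C)(C)[CH:2]=[N+:5]=[N-:9].FC(F)(F)[C:3]#[CH:8]>>C[Si](C)(C)[C@@H:2]1[N:5]=[N:9][C:3](C(F)(F)F)=[CH:8]1`. Around that ring I read C2, N5, N9, C3 and C8.

The step drawn here, read from left to right, is a 1,3-dipolar cycloaddition of a diazo compound to an alkyne.

Now the left side, atom by atom. C2 carries a hydrogen and the trimethylsilyl group. It is double-bonded to N5. N5 bears the formal positive charge and N9 the formal negative one. On the other molecule, C3 carries the trifluoromethyl group and C8 a hydrogen. C8-C3 is a triple bond.

Now the right side. Two bonds form: C2-C8 and N9-C3. C2-N5 drops to a single bond. C8-C3 is drawn double in the product. N5-N9 is drawn double on both sides. The formal charges are gone. C2 now has four different neighbours: silicon, hydrogen, N5 and C8. The product is a ring of five atoms.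

That settles the structures. Three questions stay open. How high is the saddle point? How far does that number differ from level to level? What reaction energy belongs to each level?

I note where the structures come from. The saddle point and the minima on both sides were optimised at B3LYP-D3(BJ)/def2-SVP. Every other level is a single point on those structures. For the energies, energies are given in electronic energy at B3LYP-D3(BJ)/def2-SVP in the gas phase, unless something else is named, and a barrier is counted from the separated molecules.

I take the shifts one level at a time. I begin with the level whose name shares its first part with the geometry's own. In electronic energy in the gas phase, the change from B3LYP-D3(BJ)/def2-SVP to B3LYP/6-31G(d)//B3LYP-D3(BJ)/def2-SVP raises the barrier, counted from the separated molecules, by 6.2 kcal/mol. Now the next name on my list. In electronic energy in the gas phase, the change from B3LYP-D3(BJ)/def2-SVP to M06-2X/6-311+G(d,p)//B3LYP-D3(BJ)/def2-SVP raises the barrier, counted from the separated molecules, by 2.6 kcal/mol. One name remains. In electronic energy in the gas phase, the change from B3LYP-D3(BJ)/def2-SVP to ωB97X-D/6-311+G(d,p)//B3LYP-D3(BJ)/def2-SVP raises the barrier, counted from the separated molecules, by 3.7 kcal/mol.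

Only now do I write down the barriers themselves, in the same order. The saddle point has a 7.9 kcal/mol barrier in electronic energy above the separated molecules at B3LYP-D3(BJ)/def2-SVP in the gas phase. With the first single-point level I write down a 14.0 kcal/mol barrier in electronic energy above the separated molecules at B3LYP/6-31G(d)//B3LYP-D3(BJ)/def2-SVP in the gas phase. The next entry is a 10.4 kcal/mol barrier in electronic energy above the separated molecules at M06-2X/6-311+G(d,p)//B3LYP-D3(BJ)/def2-SVP in the gas phase. I close the barriers with an 11.6 kcal/mol barrier in electronic energy above the separated molecules at ωB97X-D/6-311+G(d,p)//B3LYP-D3(BJ)/def2-SVP in the gas phase.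

Now the other end of the path, the ring `C[Si](C)(C)[C@H]1C=C(C(F)(F)F)N=N1`. At the geometry's own level the step has a reaction energy of -61.9 kcal/mol in electronic energy between the separate, relaxed molecules of the two sides at B3LYP-D3(BJ)/def2-SVP in the gas phase. Then I note a reaction energy of -56.7 kcal/mol in electronic energy between the separate, relaxed molecules of the two sides at B3LYP/6-31G(d)//B3LYP-D3(BJ)/def2-SVP in the gas phase. The next entry is a reaction energy of -62.0 kcal/mol in electronic energy between the separate, relaxed molecules of the two sides at M06-2X/6-311+G(d,p)//B3LYP-D3(BJ)/def2-SVP in the gas phase. My list ends with a reaction energy of -63.9 kcal/mol in electronic energy between the separate, relaxed molecules of the two sides at ωB97X-D/6-311+G(d,p)//B3LYP-D3(BJ)/def2-SVP in the gas phase.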